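Let us start with what the forecaster had to work with: the two structures, the bonds that change, the level, the medium and what was being asked. What it lacked was any number from the calculation. We write the step on the board: `O=C1CC[N+:7](=[CH2:8])[N-:1]1.COC(=O)C[C:9]#[CH:2]>>COC(=O)C[C:9]1=[CH:2][N:1]2C(=O)CC[N:7]2[CH2:8]1`

The step drawn here, read from left to right, is a 1,3-dipolar cycloaddition of an azomethine imine to an alkyne. Partner A is `[CH2:8]=[N+:7]1CCC(=O)[N-:1]1`, which bears N1, N7 and C8, and partner B is `[CH:2]#[C:9]CC(=O)OC`, which bears C2 and C9.

Let us read the drawing slowly. Partner A is built on a five-membered ring. That ring holds N1 and N7 side by side, and a carbonyl group stands next to N1. Outside the ring, C8 is a methylene end joined to N7 by a double bond. N7 carries the formal positive charge and N1 the formal negative one. Partner B ends in a triple bond between C9 and C2. C2 carries a hydrogen, and C9 carries a methylene group on which the ester group hangs. Two bonds must form: C8-C9 and N1-C2. C8-N7 drops to a single bond, and the triple bond C9-C2 ends up double, inside a new ring of C8, N7, N1, C2 and C9.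

Now we stand where the forecaster stood. The forecaster reasoned that an ester one methylene removed from the triple bond would neither activate nor polarize it. It concluded that the barrier would owe its height to that unactivated alkyne, and it expected the preorganized ring of the dipole to help. It reasoned that N1-C2 would be slightly shorter because the nucleophilic nitrogen would lead. It also reasoned that C8-C9 would be slightly longer because the substituent on C9 would add some cost. It judged that forming bonds neither very long nor very short would place the transition state centrally on the path, and it thought that alkyne carbons only partly rehybridized would point the same way.

Now we turn to the calculation. Before any energy goes on the board, we settle the terms: unless something else is named, an energy here is an electronic energy at PBE0-D3(BJ)/def2-TZVP on geometries from B3LYP-D3(BJ)/def2-SVP in the gas phase and a barrier is counted from the separated molecules.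

How high is the climb? A first figure for the board is a barrier that comes to 2.7 kcal/mol above the separated molecules, in electronic energy at B3LYP-D3(BJ)/def2-SVP in the gas phase. Next to it we write a barrier that comes to 5.5 kcal/mol above the separated molecules, in electronic energy at PBE0-D3(BJ)/def2-TZVP//B3LYP-D3(BJ)/def2-SVP in the gas phase. The blind forecast of 18.0 kcal/mol for the barrier in electronic energy above the separated molecules at PBE0-D3(BJ)/def2-TZVP//B3LYP-D3(BJ)/def2-SVP in the gas phase turned out 12.5 kcal/mol too high.

What does reaching the saddle point cost each molecule? The electronic distortion energy of partner A at B3LYP-D3(BJ)/def2-SVP in the gas phase, 12.1 kcal/mol, is larger than that of partner B, 10.7 kcal/mol. The calculation sets beside these an electronic interaction energy of -20.2 kcal/mol between the two distorted partners at the transition state at B3LYP-D3(BJ)/def2-SVP in the gas phase. For the whole step we note a reaction energy of -64.1 kcal/mol between the separate, relaxed molecules of the two sides, in electronic energy at PBE0-D3(BJ)/def2-TZVP//B3LYP-D3(BJ)/def2-SVP in the gas phase.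

Let us look next at the geometry, and at how close the reacting ends come. The optimised saddle point has C8-C9 measuring 2.21 Å at the transition state. The forecast of 2.35 Å for C8-C9 turned out 0.14 Å too long, which counts as a hit. The other forming bond shows N1-C2 measuring 2.21 Å. The forecast of 2.28 Å for N1-C2 turned out 0.07 Å too long, which counts as a hit. For scale, we set beside these C8-C9 measuring 1.52 Å at the product end of the path and N1-C2 measuring 1.39 Å.

Turning to the frontier orbitals, partner A has the HOMO of partner A at -6.2 eV at B3LYP-D3(BJ)/def2-SVP and the LUMO of partner A at -1.7 eV at B3LYP-D3(BJ)/def2-SVP. Partner B has the HOMO of partner B at -7.5 eV at B3LYP-D3(BJ)/def2-SVP and the LUMO of partner B at 0.1 eV at B3LYP-D3(BJ)/def2-SVP. The gap from the HOMO of partner B to the LUMO of partner A at B3LYP-D3(BJ)/def2-SVP, 5.8 eV, is smaller than the gap from the HOMO of partner A to the LUMO of partner B at B3LYP-D3(BJ)/def2-SVP, 6.3 eV.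

We need one more convention on the board: bond orders are Wiberg bond orders in the IAO basis and charges are IAO charges, at B3LYP-D3(BJ)/def2-SVP. In those terms, partner A has given up 0.04 e of charge at the transition state, and partner B has taken up 0.04 e of charge at the transition state. Along the path the bonds change in one stage. The new bonds show a bond order of 0.33 for C8-C9 at the transition state and a bond order of 0.29 for N1-C2. The bonds of the old framework show a bond order of 1.40 for C8-N7 and a bond order of 2.50 for C9-C2.

How far has each new bond travelled? C8-C9 has made 33% of its change in bond order, and N1-C2 has made 26% of its change in bond order. By this measure, the forecaster's guess that the nitrogen would lead does not hold. The two forming bonds have made 30% of their change in bond order on average, and the pair shows a synchronicity of 0.89 at the transition state. That brings us to where the saddle point sits on the path: the blind forecast that the transition state would be central does not hold: the saddle point is early. With the geometries unchanged, a better level, ωB97M-V/def2-TZVP, gives this step a barrier of 7.4 kcal/mol and a reaction energy of -60.6 kcal/mol.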